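The step as drawn is `C[C:1](=O)[N:3](C)[CH2:9][O:6]O>>C[N:3]=[CH2:9].C[C:1](=O)[O:6]O`: N3 of the reactant bears three carbon groups, namely the acetyl group through C1, a methyl group and the methylene carbon C9, and C9 carries O6, which in turn bears a hydroxyl group. The bonds that change in this step: a carbon-oxygen bond forms, a carbon-nitrogen bond breaks, a carbon-oxygen bond breaks and a carbon-nitrogen single bond becomes a double bond; the members of its class, steps that start from one molecule, drawn from two public data sets and recomputed here, share this pattern. The class takes in which changing bonds share an atom and leaves out all else in a structure; in size the members go up to 10 non-hydrogen atoms.

The reactant is a tertiary amide with a peroxide unit on its methylene carbon. C1 is the carbonyl carbon, bonded to its doubly bonded oxygen, a methyl group and N3. C9 is bonded to N3 and O6 and carries two hydrogens, the only hydrogens on the reacting atoms. C1 and O6 share no bond in the reactant, and the chain that links them runs through N3 and C9. At the saddle point the reacting atoms C1, N3, C9 and O6 form a ring. C1-O6 forms, N3-C1 and C9-O6 break, and C9-N3 rises to a double bond. One molecule gives two products: an imine, with a methyl group on N3 and a methylene end at C9, and peroxyacetic acid, in which C1 now bears O6 beside its methyl group and carbonyl oxygen.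

In this class one molecule passes through the saddle point; its barriers here are measured from the minimum at the reactant end of the path, at B3LYP-D3(BJ)/def2-SVP, gas phase, on that level's own geometries and harmonic frequencies. No vibration is ever at rest; what all of them keep at absolute zero is the zero-point energy, and its change enters the barrier. The electronic barrier of this step, 56.2 kcal/mol, becomes 53.9 kcal/mol with zero-point energy: the correction amounts to -2.3 kcal/mol. Over 134 counted steps of the class: a median correction of -3.2 kcal/mol, -4.0 kcal/mol to -2.3 kcal/mol for four in five; this step's correction lies at the upper end of that range. For a further step of the class: its electronic barrier less 3.2 kcal/mol, margin 0.9 kcal/mol: enough in at least four of five counted steps. For this step the median correction gives 53.0 kcal/mol, the computed barrier 53.9 kcal/mol: a gap of 0.9 kcal/mol, inside the margin.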